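Seeing `C=[C:8]([O:4]O)[CH2:7][C:3](N)=O` set beside `C=[C:8]=[CH2:7]` and `N[C:3](=O)[O:4]O`, the forecaster thought of the ring of four reacting atoms, C3, C7, C8 and O4, and expected an exchange inside so small a ring to be electronically unfavourable and costly. As drawn, the hydroperoxy oxygen O4 sits on the vinylic carbon C8 in the reactant and on the carbonyl carbon C3 in the product. The bond C3-O4 forms, C7-C3 breaks and C8-O4 breaks, while C7-C8 rises to a double bond.

The forecaster reasoned that two things should ease the exchange. It thought that the carbonyl carbon could accept a lone pair of the oxygen, so that an acyl group should shift more readily than an alkyl group would. It also thought that the amino group would stabilise acylium-like character at that carbon. On the other side, the forecaster judged the vinylic carbon-oxygen bond to be strong and expected the rehybridisation of C8 to add to the cost. From this balance the forecaster concluded that the barrier would be high. The forecaster assumed that the products would lie above the reactant, and it inferred from this that the transition state should be late. Both breaking bonds were expected to be substantially stretched there, with the acyl carbon pictured as sliding over toward the oxygen.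

The RGD1 data set reports no path followed from this saddle point at a DFT level; it assigned the saddle point to this reaction with a trained classifier. The saddle point and the energies are the set's: electronic energies at B3LYP-D3/TZVP in the gas phase, each side as the set optimised it, each molecule on its own. Ours, at B3LYP-D3(BJ)/def2-SVP on the set's geometries, are the bond orders (Wiberg, IAO basis) and the IAO charges.

The geometry of the four-membered ring comes first. The optimised saddle point has C7-C3 at 2.06 Å at the transition state. For this carbon-carbon bond, the forecast of 2.05 Å for C7-C3 was 0.01 Å too short, which counts as a hit. The second breaking bond is found as C8-O4 at 1.86 Å. The forecast of 2.00 Å for C8-O4 was 0.14 Å too long, which counts as a hit. The forming bond closes the ring, with C3-O4 at 1.66 Å and a bond order of 0.57 for C3-O4.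

The energies can now be set beside this geometry. For the products the data set gives a reaction energy of 27.2 kcal/mol. The back reaction has a reverse barrier of 50.0 kcal/mol above the separate products. In the forward direction the calculation finds a barrier of 77.3 kcal/mol above the reactant. On that height, the blind forecast of 80.0 kcal/mol for the barrier was 2.7 kcal/mol too high.

What remains is how far each bond has changed at the saddle point. Among the breaking bonds, C7-C3 has made 61% of its change in bond order at the transition state, and C8-O4 has made 60% of its change in bond order. For the new bond, C3-O4 has made 56% of its change in bond order. Over all of them, the three forming and breaking bonds have made 59% of their change in bond order on average, and the bond orders yield a synchronicity of 0.98 at the transition state. As to the position of the saddle point between the two sides, the blind forecast that the transition state would be late does not hold: the transition state is central.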